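Exam question: `[N-]=[N+]=O` can add across the double bond of `C=C(C)C1CCC1` in two orientations; which orientation has the lower barrier, and how do the two transition states differ?

The bonds to be made run from the two end atoms of `[N-:7]=[N+:8]=[O:6]`, O6 and N7, to the two carbons of the double bond in `C[C:2](C1CCC1)=[CH2:1]`, C1 and C2. C1 is the methylene end, and C2 carries the methyl group and the cyclobutyl ring. Two bonds form on each path and none breaks as drawn. C1-C2 drops to a single bond, and O6-N8 drops to a single bond.

The fork lies in the pairing of those four atoms. On the path called substituted carbon at nitrogen, `[N-:7]=[N+:8]=[O:6].C[C:2](C1CCC1)=[CH2:1]>>C[C@:2]1(C2CCC2)[N:7]=[N:8][O:6][CH2:1]1`, O6-C1 forms and N7-C2 forms. On the path called substituted carbon at oxygen, `[N-:7]=[N+:8]=[O:6].C[C:2](C1CCC1)=[CH2:1]>>C[C@@:2]1(C2CCC2)[O:6][N:8]=[N:7][CH2:1]1`, O6-C2 forms and N7-C1 forms. Each product is a ring of five atoms, made up of O6, N8, N7, C1 and C2, with the methyl group and the cyclobutyl ring on C2. The two rings differ in which of O6 and N7 is joined to C2.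

Three things are open. What are the distances of the new bonds at each transition state? What barrier does each path have from the same separated molecules? Where do the two saddle points part, in position along the path and in charge?

In each transition state the reacting atoms form a ring of five atoms. Start with the pairing of O6 with C1 and N7 with C2. The optimised saddle point has O6-C1 at 2.06 Å and N7-C2 at 2.04 Å at the transition state of the substituted carbon at nitrogen path. Now take the pairing of O6 with C2 and N7 with C1. Here the optimised structure has O6-C2 at 2.16 Å and N7-C1 at 2.01 Å at the transition state of the substituted carbon at oxygen path.

With the geometries in hand, the energies come next. For these, the setting, unless another is named: electronic energy, ωB97M-V/def2-TZVP//B3LYP-D3(BJ)/def2-SVP, the gas phase, with a barrier measured from the separated molecules. How high is each barrier? Going from the substituted carbon at oxygen path to the substituted carbon at nitrogen path raises the barrier in electronic energy above the separated molecules at ωB97M-V/def2-TZVP//B3LYP-D3(BJ)/def2-SVP in the gas phase by 2.3 kcal/mol, from 27.5 kcal/mol to 29.8 kcal/mol. On the question of orientation, the substituted carbon at oxygen path is favoured over the substituted carbon at nitrogen path, of the paths computed.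

What separates the two saddle points? For this part of the answer, the bond orders are of Wiberg's kind, in the IAO basis and the charges are IAO charges, at B3LYP-D3(BJ)/def2-SVP. Position along the path is the next point: the transition state of the substituted carbon at oxygen path is early, and the transition state of the substituted carbon at nitrogen path is central.

Then the charges, atom by atom. O6 meets C1 on one path and C2 on the other. At O6, the charge on O6 at the transition state of the substituted carbon at nitrogen path, -0.28 e, is more positive than that at the transition state of the substituted carbon at oxygen path, -0.32 e. N7 is the other end of the reacting unit. At N7, the charge on N7 at the transition state of the substituted carbon at oxygen path, -0.16 e, and that at the transition state of the substituted carbon at nitrogen path, -0.18 e, are about the same. The two carbons remain. C1 and C2 carry a charge of -0.22 e on C1 at the transition state of the substituted carbon at nitrogen path and a charge of 0.04 e on C2. In the other orientation, C1 and C2 carry a charge of -0.28 e on C1 at the transition state of the substituted carbon at oxygen path and a charge of 0.10 e on C2.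

The two ring products complete the comparison. The reaction energy in electronic energy between the separate, relaxed molecules of the two sides at ωB97M-V/def2-TZVP//B3LYP-D3(BJ)/def2-SVP in the gas phase on the substituted carbon at oxygen path, -15.2 kcal/mol, is lower than that on the substituted carbon at nitrogen path, -13.2 kcal/mol. A second pair of barriers stands beside those given above: the barrier in electronic energy above the separated molecules at B3LYP-D3(BJ)/def2-SVP in the gas phase on the substituted carbon at oxygen path, 21.6 kcal/mol, is lower than that on the substituted carbon at nitrogen path, 24.3 kcal/mol.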